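`N#CC[C:6]1=[CH:8][C@@H:7](c2ccccc2)[N:1]=[N:4][CH2:2]1`

A phenyl group and a hydrogen atom sit on C7 of the reactant `N#CC[C:6]1=[CH:8][C@@H:7](c2ccccc2)[N:1]=[N:4][CH2:2]1`, and a cyanomethyl group sits on C6, next to the ring methylene C2. The products are the open-chain diene `N#CC[C:6](/[CH:8]=[CH:7]\c1ccccc1)=[CH2:2]` and dinitrogen, `[N:1]#[N:4]`. As drawn, from left to right, this step is a retro-Diels-Alder loss of dinitrogen from a 3,6-dihydropyridazine to a diene. The reactant is a six-membered ring in which two adjacent nitrogen atoms are joined by a double bond and a carbon-carbon double bond lies opposite them. N1 is bonded to C7, the stereocentre of the reactant, and N4 is bonded to C2, which carries two hydrogen atoms. Two bonds break, C7-N1 and C2-N4, both of them carbon-nitrogen single bonds, and the loss of these two opens the ring. No bond forms between atoms that are unbonded in the reactant. Within the carbon chain, C7-C8 rises to a double bond and C6-C2 rises to a double bond, while C6-C8 drops to a single bond. N1-N4 rises to a triple bond, and those two atoms make up the dinitrogen molecule. In the diene, C2 is a terminal methylene carbon, C6 is the branching carbon with three carbon neighbours, and C8 links C6 to C7. The C7-C8 double bond is drawn with the Z configuration, with the phenyl group and C6 on the same side, and the diene has no stereocentre. The two levels differ in how the energy is computed, not in the structures: the geometries are those of B3LYP-D3(BJ)/def2-SVP; each reaction energy is taken between the separate, relaxed molecules of the two sides; electronic energies in the gas phase are used throughout. The reaction energy of this step is -31.3 kcal/mol at B3LYP-D3(BJ)/def2-SVP, -35.8 kcal/mol at ωB97M-V/def2-TZVP; the shift is -4.5 kcal/mol. Over 345 counted steps of this class, the median shift is -5.0 kcal/mol, with eight of ten between -6.5 kcal/mol and -3.4 kcal/mol; this step is among those counted and lies inside that span. For a further step in this class, take 5.0 kcal/mol off its reaction energy at B3LYP-D3(BJ)/def2-SVP to estimate the one at ωB97M-V/def2-TZVP; 1.6 kcal/mol is the margin, as far as that span reaches from the median; that margin is on the change of level alone. Applied to this step, the rule turns -31.3 kcal/mol into -36.3 kcal/mol (less 5.0 kcal/mol), where ωB97M-V/def2-TZVP gives -35.8 kcal/mol, a gap of 0.5 kcal/mol, inside the margin.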